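Bonds to sort out, by atom label, in `FC(F)[C:2]#[N+:3][S-:8].COC(=O)O[CH:9]=[C:1](C)C>>COC(=O)O[C@@H:9]1[C:2](C(F)F)=[N:3][S:8][C:1]1(C)C`: which of C2-C9, S8-C1, C2-N3 and C9-C1 get made, and which get broken?

The step drawn here, read from left to right, is a 1,3-dipolar cycloaddition of a nitrile sulfide to an alkene.

Left partner, `FC(F)[C:2]#[N+:3][S-:8]`: C2 carries a difluoromethyl group and is triple-bonded to N3. N3 bears the formal positive charge, and the sulfur bonded to it, S8, bears the formal negative charge. Right partner, `COC(=O)O[CH:9]=[C:1](C)C`: C9 and C1 share the double bond. C9 carries one hydrogen and an oxygen that leads on to a methoxycarbonyl group, and C1 carries two methyl groups.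

Two bonds form. C2-C9 joins the nitrile carbon to the alkene carbon that bears oxygen. S8-C1 joins the sulfur to the alkene carbon that bears the two methyl groups. C9-C1 drops to a single bond, and C2-N3 goes from the triple bond to a double bond; neither pair of atoms comes apart.

The product, `COC(=O)O[C@@H:9]1[C:2](C(F)F)=[N:3][S:8][C:1]1(C)C`, is a five-membered ring made of one sulfur, one nitrogen and three carbons. N3 and S8 carry no formal charge in it. C9 now has four different substituents (hydrogen, the carbonate oxygen, C2 and C1) and is drawn with one defined configuration. C1 now has the two methyl groups, C9 and S8 as its neighbours.

Every structure stays as optimised in the gas phase; a solvent model changes the energy alone; barriers are told in electronic energy, at B3LYP-D3(BJ)/def2-SVP; the zero of every barrier is the separated molecules. In the gas phase this step's barrier is 3.1 kcal/mol; in a conductor-like polarizable continuum model of acetonitrile it is 5.8 kcal/mol; the shift with the change of medium is +2.7 kcal/mol. Looking at all 570 counted steps of this class, a median shift of +2.6 kcal/mol is found, and a span of +1.7 kcal/mol to +4.4 kcal/mol for eight of ten; this step belongs to those counted and lies within that span. Where a further step of this class comes in, the estimate of the barrier in the conductor-like model of acetonitrile is the value in the gas phase plus 2.6 kcal/mol; the margin on that is 1.8 kcal/mol (so far does the span reach from its median); the margin speaks of the shift alone and leaves open whether the continuum model is right; more than half of the median shift is margin here (1.8 kcal/mol of 2.6 kcal/mol): the direction carries to a further step, the size much less so. Worked through for this step, 3.1 kcal/mol plus 2.6 kcal/mol equals 5.7 kcal/mol; the barrier computed in the conductor-like model of acetonitrile is 5.8 kcal/mol; the gap, 0.1 kcal/mol, lies inside the margin; without the 2.6 kcal/mol of the rule the gap is 2.7 kcal/mol.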